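The forecaster saw the structures on both sides of the step, the bonds that change, the level and the medium; it saw no number of the calculation. The step is drawn as `CCOC/[C:9]([CH2:7]OCC)=[O+:2]/[O-:8]>>CCOC/[C:9](=[CH:7]\OCC)[O:2][OH:8]`. The step drawn here, read from left to right, is a 1,4-shift of a hydrogen from the syn alkyl group of a carbonyl oxide to its end oxygen.

What do the structures show? In the reactant C9 is joined to C7 and to O2, and O2 is joined to O8. O2 bears the formal plus charge and O8 the formal minus charge. C7 carries H7 and an ethoxy group, and C9 carries an ethoxymethyl group besides. In the product the former H7 stands on O8, so H7-O8 forms and H7-C7 breaks. C7-C9 rises to a double bond, and C9-O2 drops to a single bond.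

How high should the climb be? The forecaster reasoned that the ethoxy group on C7 would weaken the carbon-hydrogen bond being broken, because the developing double bond should be conjugated with the lone pair of the ether oxygen. It reasoned that the product should gain from that same donation. The forecaster thought that O8 should be strongly basic, so that moving H7 onto it would be intrinsically easy. The forecaster expected a barrier somewhat below that of a simple methyl-substituted carbonyl oxide.

Where should H7 stand at the saddle point? The forecaster pictured H7 nearly midway between C7 and O8 and guessed a length for each of the two bonds to it. It reasoned that the alkoxy stabilization of the product would pull the saddle point slightly toward the reactant side, but that this would be too slight to call it early. The forecaster concluded that the transition state would be central, with H7 bridging nearly symmetrically.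

How high is the climb in the calculation? For the energies, the level is ωB97M-V/def2-TZVP//B3LYP-D3(BJ)/def2-SVP in the gas phase and the energies are given in electronic energy, unless something else is named; a barrier is counted from the reactant at its lowest located minimum. The calculation gives a 16.0 kcal/mol barrier in electronic energy above the reactant at its lowest located minimum at ωB97M-V/def2-TZVP//B3LYP-D3(BJ)/def2-SVP in the gas phase. The blind forecast of 14.0 kcal/mol for the barrier in electronic energy above the reactant at its lowest located minimum at ωB97M-V/def2-TZVP//B3LYP-D3(BJ)/def2-SVP in the gas phase came out 2.0 kcal/mol too low, which counts as a hit. And the two ends of the step? The step as a whole comes to a -23.0 kcal/mol reaction energy in electronic energy between the separate, relaxed molecules of the two sides at ωB97M-V/def2-TZVP//B3LYP-D3(BJ)/def2-SVP in the gas phase.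

What kind of point is the saddle? The optimised structure has a single imaginary frequency of 1545i cm-1. H7-O8 makes up 62% of the stretching of the two forming and breaking bonds in the imaginary mode, and H7-C7 makes up 38% of the stretching of the two forming and breaking bonds in the imaginary mode. The path has a single stage.

Where does H7 stand there? H7 begins on C7, with an H7-C7 distance of 1.11 Å at the reactant end of the path. At the saddle point the same bond shows an H7-C7 distance of 1.34 Å at the transition state. The forecast of 1.32 Å for H7-C7 came out 0.02 Å too short, which counts as a hit. On the oxygen side, the finished bond has an H7-O8 distance of 0.97 Å at the product end of the path. At the saddle point that bond shows an H7-O8 distance of 1.38 Å at the transition state. The forecast of 1.28 Å for H7-O8 came out 0.10 Å too short, which counts as a hit.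

What do the charges do on the way up? By bond order is meant the Wiberg bond order in the IAO basis, by charge the IAO charge, at B3LYP-D3(BJ)/def2-SVP. On H7 the calculation has a charge of 0.16 e on H7 at the reactant end of the path and a charge of 0.23 e on H7 at the transition state. On C7 the same two points carry a charge of -0.06 e on C7 at the reactant end of the path and a charge of -0.11 e on C7 at the transition state.

How far have the bonds come at the saddle point? The two bonds to H7 show an H7-O8 bond order of 0.36 and an H7-C7 bond order of 0.49. Around C9 the structure has a C7-C9 bond order of 1.29 and a C9-O2 bond order of 1.29. H7-O8 has covered 41% of the way to its product bond order, and H7-C7 has covered 45% of the way to its product bond order. The two forming and breaking bonds have made 43% of their change in bond order on average. The calculation adds a synchronicity of 0.95 at the transition state, and H7-C7 and H7-O8 are about equally far along at the transition state. The blind forecast that the transition state would be central holds: the saddle point is central.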